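Which bonds have to be made and broken in `C[O:3][C:6][CH2:9]C1CCC1>>C[O:3]/[CH:6]=[CH:9]/C1CCC1`? As drawn, from left to right, this step is a 1,2-shift of hydrogen in a singlet carbene. H9-C6 is the bond to be made and H9-C9 the bond to be broken: the hydrogen H9 passes from C9 to C6. C9-C6, a single bond in the reactant, rises to a double bond. The reactant is a carbene whose carbene centre C6 has two bonds as drawn, one to the methoxy oxygen O3 and one to C9, and carries no hydrogen. C9 is a carbon with two hydrogens, H9 and one other, and it bears a cyclobutyl group. That group is a saturated ring of four carbon atoms. The product is an enol ether: C6 bears O3, the former H9 and the double bond to C9, and C9 has one hydrogen beside the cyclobutyl group. As drawn, the methoxy group and the cyclobutyl group stand trans across the double bond. All energies are electronic energies in the gas phase; by reaction energy is meant the difference between the reactant and the product, each at its lowest located minimum; both levels are run on one set of geometries, from B3LYP-D3(BJ)/def2-SVP. This step's reaction energy is -50.2 kcal/mol at B3LYP-D3(BJ)/def2-SVP and -49.1 kcal/mol at B3LYP-D3(BJ)/def2-TZVP: a shift of +1.1 kcal/mol. In this class, with 117 steps counted, the shift has a median of +1.5 kcal/mol, eight of ten from +0.7 kcal/mol to +2.2 kcal/mol; this step, one of those counted, lies inside that span. For a further step of this class, the estimate of the reaction energy at B3LYP-D3(BJ)/def2-TZVP is the value at B3LYP-D3(BJ)/def2-SVP plus 1.5 kcal/mol; the margin is 0.8 kcal/mol, as far as that span reaches from the median; such a margin covers the move from one level to the other and says nothing of the error left at the second. For this step the rule yields -50.2 kcal/mol plus 1.5 kcal/mol, that is -48.7 kcal/mol, against -49.1 kcal/mol at B3LYP-D3(BJ)/def2-TZVP, 0.4 kcal/mol away, inside the margin.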